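Notes to self on this pair, starting from the drawings. The furan `CO[c:9]1[cH:2][cH:4][cH:3]o1` is a five-membered ring with a methoxy group on C9, and its ring oxygen links C9 to C3. The partner is an aldehyde, and the one change sits there. In `[O:7]=[CH:1]C(F)F` the carbonyl carbon C1 carries a difluoromethyl group, and in `[O:7]=[CH:1]c1ncco1` the same C1 carries an oxazol-2-yl group. That puts the varied group directly on an atom that gains a bond.

The reaction as drawn for the difluoromethyl member is `CO[c:9]1o[cH:3][cH:4][cH:2]1.FC(F)[CH:1]=[O:7]>>CO[C@:9]12O[C@H:3]([CH:4]=[CH:2]1)[O:7][C@@H:1]2C(F)F`. Two bonds form, C9-C1 and C3-O7, in both members. C1-O7 drops to a single bond. C9-C2 drops to a single bond, C4-C3 drops to a single bond, and C2-C4 rises to a double bond. The reacting atoms form a ring of six atoms at the transition state, and both members are endo.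

From the structures alone the forecaster reasoned that the barrier would hang mainly on how electrophilic the aldehyde carbon was. The forecaster argued that the difluoromethyl group should pull density out of the carbonyl with no conjugation to give up as C1 turned tetrahedral. The forecaster thought that the oxazol-2-yl group would also withdraw density. Its conjugation should stabilise the starting aldehyde and should be partly lost at the transition state. The forecaster concluded that the net activation from the ring would be milder. It expected the difluoromethyl aldehyde to have the lower barrier and guessed a size for the gap.

Unless the sentence names something else, read every energy as electronic energy at ωB97M-V/def2-TZVP on geometries from B3LYP-D3(BJ)/def2-SVP in the gas phase and every barrier as measured from the separated molecules. The blind forecast that the difluoromethyl member would have the lower barrier holds: the barrier in electronic energy above the separated molecules at ωB97M-V/def2-TZVP//B3LYP-D3(BJ)/def2-SVP in the gas phase for the oxazol-2-yl member, 20.7 kcal/mol, is higher than that for the difluoromethyl member, 17.9 kcal/mol. Now the gap. The blind forecast of 3.0 kcal/mol for the gap by which the difluoromethyl member would lie below the other, both barriers taken in electronic energy above the separated molecules at ωB97M-V/def2-TZVP//B3LYP-D3(BJ)/def2-SVP in the gas phase, came out 0.2 kcal/mol too large, which counts as a hit. Member against member, the barrier in electronic energy above the separated molecules at ωB97M-V/def2-TZVP//B3LYP-D3(BJ)/def2-SVP in the gas phase of the oxazol-2-yl member lies 2.8 kcal/mol above that of the difluoromethyl member. Beside that, the barrier in electronic energy above the separated molecules at B3LYP-D3(BJ)/def2-SVP in the gas phase for the oxazol-2-yl member, 19.7 kcal/mol, is higher than that for the difluoromethyl member, 14.9 kcal/mol.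

On to the two transition states. C1 carries the varied group, and C9-C1 is the bond forming at it. C9-C1 at the transition state of the difluoromethyl member, 1.93 Å, is shorter than that bond at the transition state of the oxazol-2-yl member, 1.97 Å. The other forming bond is C3-O7. C3-O7 at the transition state of the oxazol-2-yl member, 1.90 Å, is shorter than that bond at the transition state of the difluoromethyl member, 2.01 Å.

Bond orders are Wiberg bond orders in the IAO basis, at B3LYP-D3(BJ)/def2-SVP. How far have the forming bonds come? The mean share of their change in bond order that the two forming bonds have made at the transition state of the difluoromethyl member, 49%, and that at the transition state of the oxazol-2-yl member, 53%, are about the same. Bond by bond in the fluorinated case, at the transition state of the difluoromethyl member, C3-O7 is less advanced than C9-C1. How evenly do the two bonds change? The synchronicity at the transition state of the difluoromethyl member, 0.81, is smaller than that at the transition state of the oxazol-2-yl member, 0.92. On position along the path, the transition state is central in both members.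

Where does each step end? The reaction energy in electronic energy between the separate, relaxed molecules of the two sides at ωB97M-V/def2-TZVP//B3LYP-D3(BJ)/def2-SVP in the gas phase for the oxazol-2-yl member, -1.4 kcal/mol, is higher than that for the difluoromethyl member, -6.5 kcal/mol.

Does the C3-O7 distance at the transition state go with the barrier here?

In this pair the lower barrier in electronic energy above the separated molecules at ωB97M-V/def2-TZVP//B3LYP-D3(BJ)/def2-SVP in the gas phase goes with the longer C3-O7 distance at the transition state.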